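Which alkene carbon ends up bonded to oxygen when `[O-][N+]#CC1CC1` meets `C=C(C)CC`? I start with the atoms. In `C1CC1[C:8]#[N+:2][O-:9]` the cyclopropyl ring hangs on C8, C8 is triple-bonded to N2, and N2 carries O9. N2 has the formal plus charge and O9 the formal minus charge. I read that as a chain of three atoms with two ends that can take a new bond: C8 and O9. In `CC[C:7](C)=[CH2:1]` the double bond joins C1 and C7. C1 is a methylene end. C7 bears a methyl group and an ethyl group. Two ends meet two ends, so there are exactly two ways to pair them.

I write out the substituted carbon at carbon path. C8-C7 forms and O9-C1 forms, as in `C1CC1[C:8]#[N+:2][O-:9].CC[C:7](C)=[CH2:1]>>CC[C@@:7]1(C)[C:8](C2CC2)=[N:2][O:9][CH2:1]1`. I walk round the ring of `CC[C@:7]1(C)[CH2:1][O:9][N:2]=[C:8]1C1CC1`: C7 to C8, C8 to N2, N2 to O9, O9 to C1, and C1 back to C7. Now the substituted carbon at oxygen path. C8-C1 forms and O9-C7 forms, as in `C1CC1[C:8]#[N+:2][O-:9].CC[C:7](C)=[CH2:1]>>CC[C@:7]1(C)[O:9][N:2]=[C:8](C2CC2)[CH2:1]1`. I walk round `CC[C@@:7]1(C)[CH2:1][C:8](C2CC2)=[N:2][O:9]1` the same way: C7 to O9, O9 to N2, N2 to C8, C8 to C1, and C1 back to C7. Each product has a five-membered ring built from the same five atoms. Only the connections differ. On both paths C7-C1 drops to a single bond and C8-N2 drops to a double bond. The cyclopropyl ring stays on C8 throughout, and the methyl and ethyl groups stay on C7.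

Three things are open. How far have the new bonds come at each transition state? What barrier does each path have? What reaction energy goes with each path?

I go to the transition states. On each path the reacting atoms form a ring of five atoms. For progress I need bond orders, and the bond orders are of Wiberg's kind, in the IAO basis, at B3LYP-D3(BJ)/def2-SVP. I begin with the substituted carbon at carbon path and its two new bonds. The saddle point has C8-C7 at 2.23 Å and O9-C1 at 2.28 Å at the transition state of the substituted carbon at carbon path. C8-C7 has made 30% of its change in bond order, and O9-C1 has made 26% of its change in bond order.

I switch to the substituted carbon at oxygen path and ask the same thing of its two new bonds. Its saddle point has C8-C1 at 2.22 Å and O9-C7 at 2.42 Å at the transition state of the substituted carbon at oxygen path. C8-C1 has made 28% of its change in bond order, and O9-C7 has made 20% of its change in bond order. Where do these two structures stand between the starting molecules and the ring? The transition state is early in both paths.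

Now the energies. Both paths start from the same two molecules. Unless something else is named, an energy here is an electronic energy at ωB97M-V/def2-TZVP on geometries from B3LYP-D3(BJ)/def2-SVP in the gas phase, and a barrier is counted from the separated molecules. I set the two saddle points side by side: from the substituted carbon at carbon path to the substituted carbon at oxygen path the barrier in electronic energy above the separated molecules at ωB97M-V/def2-TZVP//B3LYP-D3(BJ)/def2-SVP in the gas phase goes down by 4.4 kcal/mol, from 17.2 kcal/mol to 12.8 kcal/mol. I commit to the verdict on the barriers. The substituted carbon at oxygen path is favoured over the substituted carbon at carbon path, of the paths computed.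

I turn to the finished rings, each one closed and relaxed. On the two product sides, the reaction energy in electronic energy between the separate, relaxed molecules of the two sides at ωB97M-V/def2-TZVP//B3LYP-D3(BJ)/def2-SVP in the gas phase on the substituted carbon at carbon path, -47.9 kcal/mol, is higher than that on the substituted carbon at oxygen path, -52.5 kcal/mol.

One question is left: how far does the gap hang on the method? The barrier in electronic energy above the separated molecules at B3LYP-D3(BJ)/def2-SVP in the gas phase on the substituted carbon at oxygen path, 8.4 kcal/mol, is lower than that on the substituted carbon at carbon path, 12.6 kcal/mol.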